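Note to self: one step, one saddle point. Reading the groups off `N#C[C:8]#[N+:6][O-:2].COC[C:7](C)=[S:9]>>COC[C@:7]1(C)[O:2][N:6]=[C:8](C#N)[S:9]1`: C8 carries the cyano group and is triply bonded to N6, which has a formal positive charge and bears O2 with a formal negative charge. On the other molecule, C7 carries a methyl group and a methoxymethyl group and is double bonded to S9.

As drawn, from left to right, this step is a 1,3-dipolar cycloaddition of a nitrile oxide to a thiocarbonyl group.

Two bonds form, C8-S9 and O2-C7. S9-C7 drops to a single bond, and C8-N6 is drawn double on the right. The drawn product has a five-membered ring of C7, O2, N6, C8 and S9. The cyano group stays on C8, and C7 now holds four different substituents: methyl, methoxymethyl, O2 and S9.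

The reacting atoms form a ring of five atoms at the saddle point. That saddle point and the minima on both sides were optimised at B3LYP-D3(BJ)/def2-SVP, and every other level here is a single point on those geometries. So what is open? How high is the barrier at each level? How far does each level stand from the geometry's own? And what is the reaction energy at each?

What follows is electronic energy at B3LYP-D3(BJ)/def2-SVP in the gas phase, with each barrier counted from the separated molecules, wherever nothing else is named.

Shifts before any barrier, one level at a time. The opening comparison changes the basis set and keeps the functional. Going from B3LYP-D3(BJ)/def2-SVP to B3LYP-D3(BJ)/def2-TZVP//B3LYP-D3(BJ)/def2-SVP, in electronic energy in the gas phase, raises the barrier, counted from the separated molecules, by 1.8 kcal/mol. Now a different functional and a different basis set at once. Going from B3LYP-D3(BJ)/def2-SVP to M06-2X/6-311+G(d,p)//B3LYP-D3(BJ)/def2-SVP, in electronic energy in the gas phase, raises the barrier, counted from the separated molecules, by 4.7 kcal/mol. Another functional comes next, with the basis set of the opening comparison. Going from B3LYP-D3(BJ)/def2-SVP to PBE0-D3(BJ)/def2-TZVP//B3LYP-D3(BJ)/def2-SVP, in electronic energy in the gas phase, raises the barrier, counted from the separated molecules, by 2.2 kcal/mol. The next level keeps the basis set of the geometry's own level and changes the functional. Going from B3LYP-D3(BJ)/def2-SVP to ωB97X-D/def2-SVP//B3LYP-D3(BJ)/def2-SVP, in electronic energy in the gas phase, raises the barrier, counted from the separated molecules, by 4.3 kcal/mol. The final comparison keeps that functional and returns to the basis set of the opening comparison. Going from B3LYP-D3(BJ)/def2-SVP to ωB97X-D/def2-TZVP//B3LYP-D3(BJ)/def2-SVP, in electronic energy in the gas phase, raises the barrier, counted from the separated molecules, by 6.4 kcal/mol.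

Now the barriers themselves, in that same order, with the geometry's own level in front. With the saddle point and the minima on both sides kept as optimised at B3LYP-D3(BJ)/def2-SVP, the barrier in electronic energy above the separated molecules in the gas phase comes to 3.5 kcal/mol at B3LYP-D3(BJ)/def2-SVP, 5.3 kcal/mol at B3LYP-D3(BJ)/def2-TZVP, 8.2 kcal/mol at M06-2X/6-311+G(d,p), 5.7 kcal/mol at PBE0-D3(BJ)/def2-TZVP, 7.8 kcal/mol at ωB97X-D/def2-SVP and 9.9 kcal/mol at ωB97X-D/def2-TZVP.

That leaves the two ends of the step, from the separate molecules to `COC[C@]1(C)ON=C(C#N)S1`. Here the calculation finds a reaction energy that comes to -38.8 kcal/mol in electronic energy between the separate, relaxed molecules of the two sides at B3LYP-D3(BJ)/def2-SVP in the gas phase. Next comes a reaction energy that comes to -37.3 kcal/mol in electronic energy between the separate, relaxed molecules of the two sides at B3LYP-D3(BJ)/def2-TZVP//B3LYP-D3(BJ)/def2-SVP in the gas phase. After it stands a reaction energy that comes to -46.9 kcal/mol in electronic energy between the separate, relaxed molecules of the two sides at M06-2X/6-311+G(d,p)//B3LYP-D3(BJ)/def2-SVP in the gas phase. Then there is a reaction energy that comes to -44.7 kcal/mol in electronic energy between the separate, relaxed molecules of the two sides at PBE0-D3(BJ)/def2-TZVP//B3LYP-D3(BJ)/def2-SVP in the gas phase. The remaining pair opens with a reaction energy that comes to -44.0 kcal/mol in electronic energy between the separate, relaxed molecules of the two sides at ωB97X-D/def2-SVP//B3LYP-D3(BJ)/def2-SVP in the gas phase. It closes on a reaction energy that comes to -42.6 kcal/mol in electronic energy between the separate, relaxed molecules of the two sides at ωB97X-D/def2-TZVP//B3LYP-D3(BJ)/def2-SVP in the gas phase.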